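One drawing serves both ends of this step, and the pyrazole core with everything fixed to it stays the same on either side. That is the place to start with your question of what moves here.

`NC(=O)Cc1c(C(=O)N2CCC(c3ccccc3F)CC2)[n:3][n:2](-[c:9]2[cH:5]ccc[c:8]2[Cl:6])[c:7]1-[c:4]1ccc(Cl)cc1`

Read it from the middle. The pyrazole ring holds two bonded nitrogens, N2 and N3. One ring carbon carries an acetamide arm on a methylene link. The next carbon carries a carbonyl joined to the nitrogen of a piperidine ring, and that piperidine holds, at its far end, a phenyl ring with an ortho fluorine. Those groups are spectators here. The mover is the chlorinated phenyl ring fixed to N2 through C9, and it turns about N2-C9.

No bond forms or breaks: this is the passage of two joined aromatic rings through one plane. Of the four atoms beside the axis, C8 bears a chlorine, C5 bears a hydrogen, C7 bears an aryl ring and N3 is bare.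

The drawing leaves several things open, and each has a plain answer. When the two rings share one plane, which atoms face each other? In the flat form C7 lines up with C5, and N3 with C8. A second flat form, C7 beside C8, was left out.

How far do the rings travel? The angle between the two ring planes moves from about 65° through 4° at the transition state to about 75°. The dihedral angle C7-N2-C9-C8 measures 175° at the transition state.

Which atoms meet on the way through? C4···H5 closes to 2.19 Å at the transition state. N3···Cl6 closes to 2.83 Å at the transition state.

Does the link between the rings give way? The angle N2-C9-C8 reads 124° at the transition state, against 121° in the form it leaves and 121° in the form it reaches. At the transition state N2-C9 comes to 1.43 Å; it is 1.42 Å in the form it leaves and 1.42 Å in the form it reaches.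

Does the neighbouring ring on C7 stay still during all this? C7-C4 turns as well on the way.

And how high is the pass? The medium is the gas phase, the energy electronic, the zero the starting minimum. In place of DFT stands OrbMol v2, a neural network potential whose teacher was ωB97M-V/def2-TZVPD; only one starting conformer was followed. The path carries a barrier of 12.8 kcal/mol going forward and a barrier of 9.7 kcal/mol for the way back. The step ends 3.1 kcal/mol above where it began.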